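Start with what you can read off the drawing, the groups on and next to the reacting atoms: `C[CH:8]=[CH2:2].[H]/N=[CH:4]\[NH2:1]>>[H]/N=[CH:4]\[CH2:2][CH:8](C)[NH2:1]`. This step is classed by the bonds that change in it: a carbon-carbon bond forms, a carbon-nitrogen bond forms, a carbon-nitrogen bond breaks and a carbon-carbon double bond becomes a single bond; the other members are steps that start from two molecules, taken from a public data set and computed anew, that share this pattern. In the steps of one class the same bonds change and the same ones share an atom; the members have at most 10 non-hydrogen atoms.

What are the two molecules? On the left you have propene, with its double bond between C8 and C2. C8 bears a methyl group and one hydrogen, and C2 is the methylene end. On the right you have formamidine. Its carbon, C4, carries one hydrogen, a double bond to an imine nitrogen with a hydrogen of its own, and a single bond to N1, the amino nitrogen with its two hydrogens. Which bonds change, then? C2-C4 forms, between the methylene end and the amidine carbon. C8-N1 forms, between the methyl-bearing carbon and the amino nitrogen. N1-C4 breaks, and C8-C2 drops to a single bond. What do you get at the saddle point? There C2, C4, N1 and C8 form a ring of four atoms. And the product? You now have an open chain in which C2 is a methylene link to C4, and C8 bears the amino group beside its methyl group.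

One level throughout, B3LYP-D3(BJ)/def2-SVP, gas phase, geometries and harmonic frequencies included; in this class two molecules meet at the saddle point; each barrier is taken from the separated molecules. A barrier with zero-point energy is the electronic barrier plus the change in the energy that vibrations retain at absolute zero. This step's barrier is 57.8 kcal/mol in electronic energy and 59.2 kcal/mol with zero-point energy: a correction of +1.4 kcal/mol. 210 of this class's steps give a median correction of +1.1 kcal/mol; their middle four fifths span +0.3 kcal/mol to +1.9 kcal/mol; the step told here lies inside that range. On a further step of the class add 1.1 kcal/mol to the electronic barrier and keep a margin of 0.8 kcal/mol: that held in at least four of five counted steps. This step's own sum, 58.9 kcal/mol, misses the computed 59.2 kcal/mol by 0.3 kcal/mol: inside the margin.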